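Across the double bond of `C=C(C)C`, which way round does the carbonyl group of `CC(=O)O` add? The labelled reactants show the atoms in play. `C[C:1](O)=[O:8]` offers C1, the carbonyl carbon, which also bears a methyl group and a hydroxyl group, and O8, the carbonyl oxygen. `C[C:6](C)=[CH2:9]` offers C6, which bears two methyl groups, and C9, a methylene end bearing two hydrogens. C1 can bond to either carbon of the double bond, and O8 then takes the other one. That gives two channels.

Channel 2 is drawn as `C[C:1](O)=[O:8].C[C:6](C)=[CH2:9]>>C[C:1]1(O)[O:8][C:6](C)(C)[CH2:9]1`: C1-C9 and O8-C6 are the new bonds. Channel 1 is drawn as `C[C:1](O)=[O:8].C[C:6](C)=[CH2:9]>>C[C@@:1]1(O)[O:8][CH2:9][C:6]1(C)C`: C1-C6 and O8-C9 are the new bonds. In each channel two bonds form, C6-C9 drops to a single bond and C1-O8 drops to a single bond. Each product is a four-membered ring holding one oxygen. In the product of channel 2, O8 lies between C1 and C6, and the methylene carbon C9 links C1 and C6. In the product of channel 1, O8 lies between C1 and C9, and C6, with its two methyl groups, links C1 and C9. The hydroxyl group stands on C1 in both products, beside the methyl group. The drawn structures give the two pairings and stop there; what remains is for the calculation.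

Throughout, by bond order is meant the Wiberg bond order in the IAO basis, by charge the IAO charge, at B3LYP-D3(BJ)/def2-SVP on the data set's geometries. How far has each new bond come at each saddle point? How high is each barrier? What sets the two transition states apart?

At the saddle point of channel 2 the reacting atoms form a ring of four atoms, with C1-C9 and O8-C6 as the new bonds. How far has each come there? In the calculation, C1-C9 has made 54% of its change in bond order at the transition state of channel 2, and O8-C6 has made 26% of its change in bond order. At the saddle point of channel 1 the reacting atoms form a ring of four atoms too, with C1-C6 and O8-C9 as the new bonds. Here, C1-C6 has made 45% of its change in bond order at the transition state of channel 1, and O8-C9 has made 37% of its change in bond order.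

To put heights on the two saddle points: energies are given in electronic energy at B3LYP-D3/TZVP in the gas phase, unless something else is named, and a barrier is counted from the separate reactants, each as the data set optimised it on its own. The energies are the RGD1 data set's own, at B3LYP-D3/TZVP; the set assigned each saddle point to its reaction with a trained classifier and reports no path followed from any of them at a DFT level; bond orders and charges are ours, at B3LYP-D3(BJ)/def2-SVP on the data set's geometries. On the barriers themselves, going from channel 1 to channel 2 lowers the barrier in electronic energy at B3LYP-D3/TZVP in the gas phase (above the separate reactants, each as the data set optimised it on its own) by 10.9 kcal/mol, from 59.7 kcal/mol to 48.8 kcal/mol. No winner is named among these channels: the data set holds further channels from this reactant that are not told here. On the product sides, the reaction energy in electronic energy at B3LYP-D3/TZVP in the gas phase (between the molecules of the two sides, each as the data set optimised it on its own) on channel 2, 4.5 kcal/mol, is lower than that on channel 1, 10.9 kcal/mol.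

Which of the two new bonds of channel 2 has come further at its saddle point? At the transition state of channel 2, O8-C6 is less advanced than C1-C9. Does each transition state stand nearer its reactants or its product? The transition state of channel 2 is early, and the transition state of channel 1 is central.

The charges at the two saddle points are the next thing to compare, atom by atom. On the carbonyl carbon, the charge on C1 at the transition state of channel 1, 0.53 e, and that at the transition state of channel 2, 0.53 e, are about the same. The two carbons of `[CH2:9]=[C:6](C)C` take different partners in the two channels. In channel 2, C9 is the atom bonding to C1 and C6 the atom bonding to O8. Channel 2 has a charge of -0.41 e on C9 at the transition state of channel 2 and a charge of 0.29 e on C6. In channel 1, C6 is the atom bonding to C1 and C9 the atom bonding to O8. Channel 1 has a charge of -0.10 e on C6 at the transition state of channel 1 and a charge of -0.04 e on C9. On the carbonyl oxygen, the charge on O8 at the transition state of channel 2, -0.67 e, is more negative than that at the transition state of channel 1, -0.60 e.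

Does the charge on O8 go along with the barrier here?

In this pair the lower barrier in electronic energy at B3LYP-D3/TZVP in the gas phase goes with the more negative charge on O8 at the transition state.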